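`COC(=O)[N-:3]/[N+:6](C)=[N:1]/C.C[CH:4]=[CH2:5]>>COC(=O)[N:3]1[N:6](C)[N:1](C)[CH2:5][C@@H:4]1C`

`C/[N:1]=[N+:6](\C)[N-:3]C(=O)C(F)(F)F.C[CH:4]=[CH2:5]>>C[N:1]1[N:6](C)[N:3](C(=O)C(F)(F)F)[C@@H:4](C)[CH2:5]1`

The two reactions shown share their class: either one, taken from left to right as drawn, is a 1,3-dipolar cycloaddition of an azimine to an alkene.

The methoxycarbonyl member carries a methoxycarbonyl group on N3, and the trifluoroacetyl member carries a trifluoroacetyl group there; that is the single change. On the left-hand side of each reaction stand two separate molecules, an azimine and propene. The azimine is an open chain of three nitrogens, N1, N6 and N3, with a double bond N1-N6, a positive charge on N6 and a negative charge on N3. Propene brings the double bond C5-C4, where C4 carries the methyl group and C5 is the methylene end. On the right-hand side of each reaction stands one molecule, a saturated five-membered ring of N1, N6, N3, C4 and C5, with no formal charges. In both reactions, two bonds are new on that side: N1-C5 and N3-C4. No link between two atoms of the left-hand side is gone, but N1-N6 drops to a single bond, and C5-C4 drops to a single bond. The changed group stands directly on N3 on each side, an atom that gains a new bond: at the negatively charged end of the chain on the left, and on the ring nitrogen joined to C4 on the right.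

Structures are not part of the comparison: reactants and products are those of B3LYP-D3(BJ)/def2-SVP, and so are the harmonic frequencies; lower means further towards the negative; at 1.0 kcal/mol or less apart, two reaction energies are too close to call; one definition serves both members: right-hand side less left-hand side, taken between the separate, relaxed molecules of the two sides; what is compared throughout is the reaction energy at B3LYP-D3(BJ)/def2-SVP in the gas phase; in the zero-point-corrected energy each molecule's electronic energy is raised by the zero-point energy of its harmonic vibrations.

The reaction energies in electronic energy are -41.7 kcal/mol (the methoxycarbonyl member) and -49.9 kcal/mol (the trifluoroacetyl member); the difference comes to 8.2 kcal/mol, and the lower value belongs to the trifluoroacetyl member.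

In the zero-point-corrected energy the reaction energy of the methoxycarbonyl member is -36.9 kcal/mol and that of the trifluoroacetyl member -44.8 kcal/mol: the trifluoroacetyl member is lower in reaction energy by 7.9 kcal/mol.

On paper, the trifluoroacetyl member's reaction forwards and the methoxycarbonyl member's backwards add up to an exchange, whose energy is the trifluoroacetyl member's reaction energy less the methoxycarbonyl member's.

As the kind of energy changes, the methoxycarbonyl member's reaction energy shifts by +4.8 kcal/mol, the trifluoroacetyl member's by +5.1 kcal/mol; that takes the difference from -8.2 kcal/mol to -7.9 kcal/mol: a change of 0.3 kcal/mol.

For 300 counted pairs from 222 reactions of the class, the median sizes are 4.7 kcal/mol for the shift of a reaction energy and 0.2 kcal/mol for the change of a difference; in eight pairs out of ten the change stays at 0.4 kcal/mol or less; ranking is possible in electronic energy for 235 pairs: in the zero-point-corrected energy the ranking comes out the same in 228, opposite in none, too close to call in 7; this pair was itself counted for the class.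

If a further pair from the class is to be judged, carry the difference in electronic energy over unchanged; eight times out of ten the difference in the zero-point-corrected energy lies within 0.4 kcal/mol of that; of the 235 ranked pairs the ranking survives in 228; one reaction energy alone shifts by 4.7 kcal/mol in the median, at least double the 0.2 kcal/mol of a difference; the accuracy of the harmonic treatment is not what these counts test.

Carried over unchanged, this pair's difference would be off by 0.3 kcal/mol, within the 0.4 kcal/mol allowed; and the trifluoroacetyl member keeps the lower reaction energy from electronic energy to the zero-point-corrected energy.

How often such an estimate holds was counted on some computed cases of the class; for further cases it may hold less often.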